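The ring drawn in `CO[C@H:3]1[C:4](=O)[CH:6]=[C:1]1c1cccc(C#N)c1` has four carbons. C3 carries a methoxy group and a hydrogen, and it is drawn as a stereocentre. Its neighbour C4 is the carbonyl carbon of the ring. C6 carries a single hydrogen and stands next to C4 on the other side. C1 closes the ring between C6 and C3, shares the ring's double bond with C6, and carries an aryl ring whose cyano group sits at the meta position. The methoxy group and the aryl ring thus stand on adjacent ring carbons, and the carbonyl group lies next to the carbon with the methoxy group. The labels mark only the four ring carbons, and the bonds to the two substituents stand outside the list of bonds that change.

Written as a whole, the step is `CO[C@H:3]1[C:4](=O)[CH:6]=[C:1]1c1cccc(C#N)c1>>CO/[CH:3]=[C:1](/c1cccc(C#N)c1)[CH:6]=[C:4]=O`. The step drawn here, read from left to right, is an electrocyclic ring opening of a cyclobutenone to a vinylketene.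

On the right of the arrow the four-membered ring is gone. A chain now runs from C3, which keeps the methoxy group, through C1, which keeps the aryl ring, to C6 and on to C4, which keeps its oxygen as the ketene carbonyl. Reading the two drawings side by side, C4-C3 breaks, C1-C3 rises to a double bond, C6-C1 drops to a single bond and C4-C6 rises to a double bond.

From these structures alone, one would expect the methoxy group on C3 to lower the barrier of the step. The forecaster reasoned that the release from opening the ring should be weighed against the cost of breaking the bond. It reasoned that breaking the bond and twisting its two ends should occur together through a single transition state, so the path should run in one stage. It argued that a near-thermoneutral step with a delocalized transition state should place that transition state centrally on the path.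

The path can now be followed. Its energies need a convention: energies are given in electronic energy at B3LYP-D3(BJ)/def2-SVP in the gas phase, unless something else is named, and a barrier is counted from the minimum at the reactant end of the path. For the bonds, the bond orders are of Wiberg's kind, in the IAO basis. The bond to watch along the climb is C4-C3. At 6% of the stretch of the path in which the bonds change the electronic energy at B3LYP-D3(BJ)/def2-SVP in the gas phase is 15.7 kcal/mol above the minimum at the reactant end of the path, with C4-C3 at 1.71 Å (bond order 0.81).

Where along the stretch does the transition state lie? The transition state comes at 50% of the stretch of the path in which the bonds change. How far has the breaking bond gone there? At 50% of the stretch of the path in which the bonds change the electronic energy at B3LYP-D3(BJ)/def2-SVP in the gas phase is 32.9 kcal/mol above the minimum at the reactant end of the path, with C4-C3 at 2.10 Å (bond order 0.41). For that bond, C4-C3 is half changed at 45% of the stretch of the path in which the bonds change. On where the saddle point lies, the blind forecast that the transition state would be central holds: judged by how far the bond changes have come, the transition state is central.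

How high is the step? The calculation gives the step a barrier in electronic energy above the minimum at the reactant end of the path at B3LYP-D3(BJ)/def2-SVP in the gas phase that comes to 32.9 kcal/mol. Beside it stands a barrier in electronic energy above the minimum at the reactant end of the path at ωB97M-V/def2-TZVP//B3LYP-D3(BJ)/def2-SVP in the gas phase that comes to 37.0 kcal/mol. Turning to the height: the blind forecast of 26.0 kcal/mol for the barrier in electronic energy above the minimum at the reactant end of the path at B3LYP-D3(BJ)/def2-SVP in the gas phase came out 6.9 kcal/mol too low.

Now the form of the profile. The blind forecast that the path would run in one stage holds: the path runs in one stage.

Beyond the saddle point the same bond stays the one to watch. At 100% of the stretch of the path in which the bonds change the electronic energy at B3LYP-D3(BJ)/def2-SVP in the gas phase is 16.4 kcal/mol above the minimum at the reactant end of the path, with C4-C3 at 2.56 Å (bond order 0.08). The point at 100% of that stretch is not the path's end: its energy stands 15.9 kcal/mol above the minimum at the product end of the path. The step has a 0.5 kcal/mol reaction energy in electronic energy between the minima at the two ends of the path at B3LYP-D3(BJ)/def2-SVP in the gas phase.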